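`Br[c:2]1o[cH:8][cH:5][cH:1]1.Fc1cc(F)cc([CH:9]=[O:6])c1`

The question is what changes along with the barrier when the group on C2 of the furan is varied in its cycloaddition to an aromatic aldehyde.

The varied group sits directly on a reacting atom: C2, a furan carbon beside the ring oxygen. The bromo member shows the layout: `Br[c:2]1o[cH:8][cH:5][cH:1]1.Fc1cc(F)cc([CH:9]=[O:6])c1>>Fc1cc(F)cc([C@H:9]2[C@H:8]3O[C@:2](Br)([CH:1]=[CH:5]3)[O:6]2)c1`. C8, the other carbon beside the ring oxygen, carries hydrogen, and the aldehyde carries the difluorophenyl ring on its carbonyl carbon C9, with O6 as its oxygen. The other three furans differ at C2 alone: `COc1ccco1` with the methoxy group, `CSc1ccco1` with the methylthio group and `CCc1ccco1` with the ethyl group. The methoxy and methylthio groups are bound through oxygen and sulfur, each with a methyl group behind it; the ethyl group is bound through carbon, and the bromo member has a single halogen atom there.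

In every member two bonds form, C8-C9 and C2-O6, and the reacting atoms form a ring of six atoms at the transition state. C9-O6 drops to a single bond, C5-C1 rises to a double bond, and C8-C5 and C1-C2 drop to single bonds. In the product C2 is bonded to both the furan oxygen and O6, beside the varied group.

The forecaster reasoned that the furan must act as the nucleophile toward the carbonyl carbon. It reasoned that O6 would close on C2 later, leaving a share of positive charge on C2. The forecaster expected that the group on C2 would decide how comfortable that charge is. The methoxy group should be the best lone-pair donor, both into the ring and toward that charge, and should give the lowest barrier. The forecaster argued that the sulfur lone pair of the methylthio group would donate into the ring more weakly, which should put that member second. The ethyl group should come third, with only weak donation through its bonds. The forecaster expected that bromine would withdraw electron density and leave the charge least stabilised, which should give the bromo member the highest barrier.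

Turning to energies, unless something else is named, barriers are counted from the separated molecules and given in electronic energy, in the gas phase, at ωB97M-V/def2-TZVP//B3LYP-D3(BJ)/def2-SVP. Each member's transition state is the exo one; the endo paths are not compared here. On the sequence of the four members, the blind forecast that the barriers would rise in the order the methoxy member, the methylthio member, the ethyl member and the bromo member holds as far as the calculation tells them apart: in rising order of the barrier in electronic energy above the separated molecules at ωB97M-V/def2-TZVP//B3LYP-D3(BJ)/def2-SVP in the gas phase: the methoxy member, 14.8 kcal/mol; the ethyl member, 20.6 kcal/mol, and the methylthio member, 21.2 kcal/mol, about the same; the bromo member, 23.6 kcal/mol. Across the series the calculation gives a range of 8.8 kcal/mol between the lowest and the highest value of the barrier in electronic energy above the separated molecules at ωB97M-V/def2-TZVP//B3LYP-D3(BJ)/def2-SVP in the gas phase in the series.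

The first quantity to inspect is the distance across the closing carbon-oxygen bond. In rising order of the length of C2-O6 at the transition state: the bromo member, 1.96 Å, and the ethyl member, 1.97 Å, about the same; the methylthio member, 2.02 Å; the methoxy member, 2.07 Å.

Does this distance go along with the barrier?

Among the four members, in every pair that differs in both, the lower barrier in electronic energy above the separated molecules at ωB97M-V/def2-TZVP//B3LYP-D3(BJ)/def2-SVP in the gas phase goes with the longer C2-O6 distance at the transition state; in one further pair the barrier differs though that distance does not.

For what comes next, by bond order is meant the Wiberg bond order in the IAO basis, by charge the IAO charge, at B3LYP-D3(BJ)/def2-SVP. How far has each new bond come? In rising order of the share of its change in bond order that C2-O6 has made at the transition state: the methoxy member, 34%; the methylthio member, 40%, and the bromo member, 42%, and the ethyl member, 43%, about the same. For the other new bond, C8-C9 has made 66% of its change in bond order at the transition state of the methoxy member, and C8-C9 has made 71% of its change in bond order at the transition state of the methylthio member. In the remaining two, C8-C9 has made 63% of its change in bond order at the transition state of the ethyl member, and C8-C9 has made 64% of its change in bond order at the transition state of the bromo member. On the path as a whole, the transition state is central in all four members.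

The final quantity belongs to the reacting carbon that bears the varied group. In rising order of the charge on C2 at the transition state: the methylthio member, 0.19 e; the bromo member, 0.22 e; the ethyl member, 0.33 e; the methoxy member, 0.49 e.

Does this charge go along with the barrier?

Among the four members, in four of the five pairs that differ in both, the lower barrier in electronic energy above the separated molecules at ωB97M-V/def2-TZVP//B3LYP-D3(BJ)/def2-SVP in the gas phase goes with the more positive charge on C2 at the transition state, in the other one with the less positive.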